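A: Start with what the forecaster had in front of it. It could see the structures, the bonds that change, the level, the medium and what was asked, and it could see no number from the calculation. The step as drawn is `CC(=O)N/[CH:1]=[CH:3]/[CH:8]=[CH:5]/COC[CH:6]=[CH2:9]>>CC(=O)N[C@@H:1]1[CH2:9][C@H:6]2COC[C@@H:5]2[CH:8]=[CH:3]1`.

B: What kind of step is that?

A: As drawn, from left to right, this step is an intramolecular Diels-Alder reaction.

B: Walk me through the atoms.

A: The diene runs from C1 through C3 and C8 to C5, and C1 carries the acetamido group through its nitrogen. From C5 a methylene, an ether oxygen and a second methylene run on to C6, and C6 and C9 make up the terminal alkene. Two bonds form, C5-C6 and C1-C9. C8-C3 rises to a double bond, while C5-C8, C3-C1 and C6-C9 drop to single bonds. The drawn product is a six-membered carbocycle fused to a five-membered ether ring.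

B: How would someone reason toward a barrier from that alone?

A: The forecaster judged the nitrogen on C1 to be a donor. It reasoned that the alkene had no acceptor to pair against that donor. The barrier should then resemble that of a plain diene and a plain alkene. The donor and the tether should each lower it slightly, and closing the five-membered ring should add a little back.

B: And the two new bonds?

A: The forecaster reasoned that the nitrogen would concentrate frontier density on C5. It also reasoned that the tether would pull C5 and C6 toward each other. C5-C6 should therefore be clearly shorter than C1-C9. Both distances should stay well above bonding values, and that should place the transition state at a central position.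

B: Then let us turn to the calculation. What are the terms for the energies?

A: For everything that comes, the level is ωB97M-V/def2-TZVP//B3LYP-D3(BJ)/def2-SVP in the gas phase, the energies are given in electronic energy and a barrier is counted from the minimum at the reactant end of the path, unless something else is named.

B: How high is the climb?

A: With the saddle point and the minima on both sides kept as optimised at B3LYP-D3(BJ)/def2-SVP, the barrier in electronic energy above the minimum at the reactant end of the path in the gas phase comes to 18.0 kcal/mol at B3LYP-D3(BJ)/def2-SVP, 22.2 kcal/mol at B3LYP/6-31G(d), 19.8 kcal/mol at M06-2X/6-31G(d), 21.2 kcal/mol at M06-2X/def2-TZVP and 21.7 kcal/mol at ωB97M-V/def2-TZVP. The blind forecast of 23.0 kcal/mol for the barrier in electronic energy above the minimum at the reactant end of the path at ωB97M-V/def2-TZVP//B3LYP-D3(BJ)/def2-SVP in the gas phase came out 1.3 kcal/mol too high, which counts as a hit.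

B: Does a polar continuum move it?

A: Going from the gas phase to the SMD (solvation model based on density) continuum model of acetonitrile at B3LYP-D3(BJ)/def2-SVP, in electronic energy, moves the barrier, counted from the minimum at the reactant end of the path, by 0.2 kcal/mol: the two values count as about the same.

B: And the whole step, from end to end?

A: The calculation arrives at a -37.4 kcal/mol reaction energy at ωB97M-V/def2-TZVP//B3LYP-D3(BJ)/def2-SVP in the gas phase, in electronic energy, between the minima at the two ends of the path. Also, the path has a single stage.

B: Now the saddle point itself. What about the bond within the tether?

A: The optimised structure has C5-C6 at 2.12 Å at the transition state. The forecast of 2.14 Å for C5-C6 came out 0.02 Å too long, which counts as a hit.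

B: And the bond to the acetamido carbon?

A: That same structure has C1-C9 at 2.30 Å. The forecast of 2.38 Å for C1-C9 came out 0.08 Å too long, which counts as a hit.

B: What do these distances become in the product?

A: The far end of the path has C5-C6 at 1.53 Å at the product end of the path and C1-C9 at 1.55 Å.

B: How far have the bonds come at the saddle point?

A: First the terms: the bond orders are of Wiberg's kind, in the IAO basis and the charges are IAO charges, at B3LYP-D3(BJ)/def2-SVP. Next, the bond order of C5-C6 at the transition state, 0.39, and that of C1-C9, 0.34, are about the same. Along the old diene the saddle point has a bond order of 1.42 for C8-C3 at the transition state, a bond order of 1.42 for C5-C8 and a bond order of 1.42 for C3-C1. The old alkene shows a bond order of 1.49 for C6-C9.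

B: And as shares of the full change?

A: C5-C6 stands at 40% of its change in bond order, and C1-C9 stands at 35% of its change in bond order. The saddle point also carries a synchronicity of 0.93 at the transition state, and on average the two forming bonds stand at 37% of their change in bond order at the transition state.

B: Where does that put the transition state on the path?

A: The blind forecast that the transition state would be central does not hold: this is an early transition state.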